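`C=C/[CH:7]=[N+:3](/C)[O-:2].N#CC[CH:4]=[CH2:8]`

Five atoms make up the ring in which the bonds change: C7, N3 and O2 of `C=C/[CH:7]=[N+:3](/C)[O-:2]`, and C4 and C8 of `N#CC[CH:4]=[CH2:8]`. In the first molecule C7 is drawn with a double bond to N3, N3 carries a methyl group and the formal positive charge, and O2 carries the formal negative charge; a vinyl group hangs on C7. In the second molecule C8 is the unsubstituted methylene end of the alkene, and C4 bears the methylene group that leads to the cyano group. Two new bonds close the ring: C7-C8 forms, and O2-C4 forms. C7-N3 drops to a single bond, and C8-C4 drops to a single bond as well. The product `C=C[C@H]1C[C@H](CC#N)ON1C` is a saturated five-membered heterocycle with the vinyl group and the cyanomethyl group as substituents on two of its carbon atoms. The saddle point located for this step has the endo shape.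

How high is the barrier of this one saddle point? From which starting point is it counted, and what does each method make of the same geometries? An answer needs a convention: unless something else is named, an energy here is an electronic energy at ωB97M-V/def2-TZVP on geometries from B3LYP-D3(BJ)/def2-SVP in the gas phase, and a barrier is counted from the separated molecules. Under this convention the step has a barrier in electronic energy above the separated molecules at ωB97M-V/def2-TZVP//B3LYP-D3(BJ)/def2-SVP in the gas phase that comes to 13.7 kcal/mol.

The two molecules can also meet in a complex ahead of the saddle point, and that complex is a second zero. Counting from it, the calculation finds a barrier in electronic energy above the complex of the two partners at ωB97M-V/def2-TZVP//B3LYP-D3(BJ)/def2-SVP in the gas phase that comes to 21.8 kcal/mol. The distance between the two zeros is also available at the method of the geometries: counted from the complex of the two partners the barrier in electronic energy at B3LYP-D3(BJ)/def2-SVP in the gas phase is 10.2 kcal/mol higher than counted from the separated molecules. The depth of the complex is no sharp number here: in a double-zeta basis close partners borrow each other's basis functions, and that lowers both the complex and the transition state by a few kcal/mol against the separated molecules.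

Next comes the method, with the geometries held fixed: on the geometries optimised at B3LYP-D3(BJ)/def2-SVP, the saddle point's and those of the minima on both sides, the barrier in electronic energy above the separated molecules in the gas phase comes to 9.5 kcal/mol at B3LYP-D3(BJ)/def2-SVP, 12.6 kcal/mol at M06-2X/6-311+G(d,p), 15.0 kcal/mol at M06-2X/def2-TZVP, 16.2 kcal/mol at ωB97X-D/def2-TZVP and 13.7 kcal/mol at ωB97M-V/def2-TZVP. Expressed as shifts, going from B3LYP-D3(BJ)/def2-SVP to M06-2X/6-311+G(d,p)//B3LYP-D3(BJ)/def2-SVP, in electronic energy in the gas phase, raises the barrier, counted from the separated molecules, by 3.2 kcal/mol. With the other basis set, going from B3LYP-D3(BJ)/def2-SVP to M06-2X/def2-TZVP//B3LYP-D3(BJ)/def2-SVP, in electronic energy in the gas phase, raises the barrier, counted from the separated molecules, by 5.5 kcal/mol. Similarly, going from B3LYP-D3(BJ)/def2-SVP to ωB97X-D/def2-TZVP//B3LYP-D3(BJ)/def2-SVP, in electronic energy in the gas phase, raises the barrier, counted from the separated molecules, by 6.7 kcal/mol.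

The medium is the remaining variable, and two continuum descriptions were applied to each of two solvents. For toluene, going from the gas phase to a conductor-like polarizable continuum model of toluene at B3LYP-D3(BJ)/def2-SVP, in electronic energy, raises the barrier, counted from the separated molecules, by 2.7 kcal/mol, and going from the gas phase to the SMD (solvation model based on density) continuum model of toluene at B3LYP-D3(BJ)/def2-SVP, in electronic energy, raises the barrier, counted from the separated molecules, by 2.8 kcal/mol. For acetonitrile, going from the gas phase to a conductor-like polarizable continuum model of acetonitrile at B3LYP-D3(BJ)/def2-SVP, in electronic energy, raises the barrier, counted from the separated molecules, by 5.1 kcal/mol, and going from the gas phase to the SMD (solvation model based on density) continuum model of acetonitrile at B3LYP-D3(BJ)/def2-SVP, in electronic energy, raises the barrier, counted from the separated molecules, by 4.6 kcal/mol.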